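`Br/[CH:4]=[CH:9]/[CH:7]=[CH2:3].O=C1C=C(Cl)C(=O)[CH:2]=[CH:6]1`

Bromine on C4, a methylene end at C3, and a carbonyl carbon right next to each of C2 and C6: all of that can be read from the drawing, `Br/[CH:4]=[CH:9]/[CH:7]=[CH2:3].O=C1C=C(Cl)C(=O)[CH:2]=[CH:6]1>>O=C1C=C(Cl)C(=O)[C@H:2]2[CH2:3][CH:7]=[CH:9][C@@H:4](Br)[C@@H:6]12`. The step drawn here, read from left to right, is a Diels-Alder reaction.

On the left stands the diene `[CH2:3]=[CH:7]/[CH:9]=[CH:4]/Br`, an open chain of four carbons in the order C3, C7, C9, C4. Its partner `O=C1[CH:6]=[CH:2]C(=O)C(Cl)=C1` is a six-membered ring with two ketone groups facing each other across it. C2 and C6 share the ring double bond that carries one hydrogen on each carbon. Chlorine sits on the ring's other double bond, on neither C2 nor C6.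

On the right stands one molecule, the product `O=C1C=C(Cl)C(=O)[C@H:2]2[CH2:3][CH:7]=[CH:9][C@@H:4](Br)[C@@H:6]12`. Two bonds form: C3-C2 is a new bond and C4-C6 is a new bond. No connection between atoms is gone on the product side. C3-C7 drops to a single bond. C9-C4 drops to a single bond. C2-C6 drops to a single bond. C7-C9 rises to a double bond. The new six-membered ring runs through C2, C3, C7, C9, C4 and C6, and it is fused to the ketone ring at C2-C6. C3 is now a ring methylene, and C2, C4 and C6 are drawn as stereocentres.

Each reaction energy is taken between the separate, relaxed molecules of the two sides; electronic energies in the gas phase are used throughout; one set of geometries, optimised at B3LYP-D3(BJ)/def2-SVP, serves both levels. This step's reaction energy reads -44.5 kcal/mol at B3LYP-D3(BJ)/def2-SVP and -36.0 kcal/mol at B3LYP-D3(BJ)/def2-TZVP; that is a shift of +8.5 kcal/mol. For this class (4,069 counted steps), the shift has its median at +7.6 kcal/mol; +5.0 kcal/mol to +8.9 kcal/mol holds eight of ten; among those counted, this step lies inside that span. For a further step of this class, the estimate of the reaction energy at B3LYP-D3(BJ)/def2-TZVP is the value at B3LYP-D3(BJ)/def2-SVP plus 7.6 kcal/mol, with a margin of 2.6 kcal/mol, as far as that span reaches from the median; it is the shift's spread that the margin measures: how near either level comes to the true value is another matter. For this step the rule yields -44.5 kcal/mol plus 7.6 kcal/mol, that is -36.9 kcal/mol, where B3LYP-D3(BJ)/def2-TZVP gives -36.0 kcal/mol, 0.9 kcal/mol away, inside the margin. On the same geometries the more reliable ωB97M-V/def2-TZVP gives this step a reaction energy of -44.7 kcal/mol.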